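Which groups sit on the reacting atoms? The whole step is drawn as `N#C[C:10]1=[CH:1]CCCC1.C[C:3](=[O:8])[O:4][OH:7]>>N#C[C@:10]12CCCC[C@H:1]1[O:7]2.C[C:3]([OH:8])=[O:4]`. The step drawn here, read from left to right, is an epoxidation of an alkene by a peracid (the Prilezhaev reaction).

In the ring molecule, C10 and C1 are the two ends of the double bond of a six-membered carbocycle. C10 bears the cyano group and a ring methylene. C1 bears one hydrogen and a ring methylene. The cyano group thus sits directly on one alkene carbon, while the other alkene carbon carries no substituent beyond the ring.

What does the peracid bring to the alkene? A methyl group sits on C3, which has a double bond to O8 and a single bond to O4. O4 is linked to O7, and O7 carries H7. The oxygen-oxygen bond therefore lies between the carbonyl carbon's single-bonded oxygen and the terminal oxygen with its hydrogen.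

Which bonds change? O7 passes to the alkene: C10-O7 forms and C1-O7 forms, while C10-C1 drops to a single bond. O7-O4 breaks and O7-H7 breaks. H7 passes to the carbonyl oxygen, and H7-O8 forms. On the acid side, C3-O8 drops to a single bond and O4-C3 rises to a double bond.

What is new in the products? A three-membered ring of C10, C1 and O7 is fused to the six-membered carbocycle. The peracid has become acetic acid, with O4 as its carbonyl oxygen and the former H7 on O8.

Counted from the separated molecules: electronic energies, gas phase, geometries from B3LYP-D3(BJ)/def2-SVP throughout.

Between M06-2X/def2-TZVP and ωB97M-V/def2-TZVP this step's barrier moves by -3.9 kcal/mol: from 30.7 kcal/mol to 26.8 kcal/mol. Of its class 149 steps are computed alike: for them that move has a median of -3.9 kcal/mol, and eight of ten lie between -4.4 kcal/mol and -3.1 kcal/mol: this step lies inside that span. Add the class's median to a barrier at M06-2X/def2-TZVP: in eight of ten or more of these steps the sum lay within 0.8 kcal/mol of the barrier at ωB97M-V/def2-TZVP; on a next step of the class allow for as much. For this step the sum is 26.8 kcal/mol and the barrier at ωB97M-V/def2-TZVP 26.8 kcal/mol: 0.0 kcal/mol apart, within the allowance.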